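The bonds to be made and broken can be read from the drawn reaction, `C[C:9]1=[CH:2][C:3](=O)[C@:4]1(C)C(F)(F)F>>C/[C:9]([CH:2]=[C:3]=O)=[C:4](\C)C(F)(F)F`. C3-C4 breaks, and the four-membered ring of C9, C2, C3 and C4 opens. C2-C3 rises to a double bond, C4-C9 rises to a double bond, and C2-C9 drops to a single bond. C4 carries a methyl group and the trifluoromethyl group and keeps both. C3 keeps its oxygen, C9 keeps its methyl group, and C2 keeps its hydrogen.

The step drawn here, read from left to right, is an electrocyclic ring opening of a cyclobutenone to a vinylketene.

At which level was the saddle point found? The saddle point and the minima on both sides were optimised at B3LYP-D3(BJ)/def2-SVP in gas phase. The other levels here are single points on those geometries. Three questions are open for each level: how high is the barrier, what is the reaction energy, and what is the shift in the barrier against the level of the geometries?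

The level of the geometries comes first. Unless something else is named, an energy here is an electronic energy at B3LYP-D3(BJ)/def2-SVP in the gas phase, and a barrier is counted from the reactant at its lowest located minimum. The ring opening has a 27.5 kcal/mol barrier in electronic energy above the reactant at its lowest located minimum at B3LYP-D3(BJ)/def2-SVP in the gas phase. Between the two sides, the calculation finds a reaction energy of 2.0 kcal/mol in electronic energy between the separate, relaxed molecules of the two sides at B3LYP-D3(BJ)/def2-SVP in the gas phase.

What does M06-2X/6-311+G(d,p) give for the same step? On those geometries, the ring opening has a 29.8 kcal/mol barrier in electronic energy above the reactant at its lowest located minimum at M06-2X/6-311+G(d,p)//B3LYP-D3(BJ)/def2-SVP in the gas phase. For the two sides of the step, the calculation yields a reaction energy of 2.2 kcal/mol in electronic energy between the separate, relaxed molecules of the two sides at M06-2X/6-311+G(d,p)//B3LYP-D3(BJ)/def2-SVP in the gas phase. How large is the shift in the barrier? In electronic energy in the gas phase, the change from B3LYP-D3(BJ)/def2-SVP to M06-2X/6-311+G(d,p)//B3LYP-D3(BJ)/def2-SVP raises the barrier, counted from the reactant at its lowest located minimum, by 2.3 kcal/mol.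

One level remains. On the same geometries, the ring opening has a 31.7 kcal/mol barrier in electronic energy above the reactant at its lowest located minimum at ωB97X-D/6-311+G(d,p)//B3LYP-D3(BJ)/def2-SVP in the gas phase. The two sides of the step are separated by a reaction energy of 5.5 kcal/mol in electronic energy between the separate, relaxed molecules of the two sides at ωB97X-D/6-311+G(d,p)//B3LYP-D3(BJ)/def2-SVP in the gas phase. And the shift in the barrier for this last level? In electronic energy in the gas phase, the change from B3LYP-D3(BJ)/def2-SVP to ωB97X-D/6-311+G(d,p)//B3LYP-D3(BJ)/def2-SVP raises the barrier, counted from the reactant at its lowest located minimum, by 4.3 kcal/mol.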